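`CS[C:1](=[S:2])[O:3][CH2:7][CH2:5]c1c(F)c(F)c(F)c(F)c1F`

Look at the reactant, class. C5 carries the pentafluorophenyl ring and the hydrogen H5. Next to it stands C7, a methylene carbon bonded to O3. O3 leads on to C1, and C1 holds S2 by a double bond and also bears a methylsulfanyl group. Here is the whole reaction as drawn: `CS[C:1](=[S:2])[O:3][CH2:7][CH2:5]c1c(F)c(F)c(F)c(F)c1F>>CS[C:1]([SH:2])=[O:3].Fc1c(F)c(F)c([CH:5]=[CH2:7])c(F)c1F`.

What has to change? Follow H5: it leaves C5 and ends up on S2. So H5-S2 forms and H5-C5 breaks. C7-O3 breaks too, and the two-carbon unit on the ring leaves as a vinyl group. C5-C7 rises to a double bond, O3-C1 rises to a double bond, and C1-S2 drops to a single bond. Now count the atoms involved: H5, S2, C1, O3, C7, C5. At the transition state these reacting atoms form a ring of six atoms.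

The step drawn here, read from left to right, is a Chugaev elimination.

That leaves you with three questions. How high is the barrier of this saddle point? From which starting point do you count it? And what becomes of the number when you change the level of theory and keep the structures?

The level is ωB97M-V/def2-TZVP//B3LYP-D3(BJ)/def2-SVP in the gas phase, the energies are given in electronic energy and a barrier is counted from the reactant at its lowest located minimum, unless something else is named. On that count, the calculation arrives at a barrier that comes to 45.1 kcal/mol in electronic energy above the reactant at its lowest located minimum at ωB97M-V/def2-TZVP//B3LYP-D3(BJ)/def2-SVP in the gas phase.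

Now the starting point. The path itself has a minimum at its reactant end, and that minimum is a starting point of its own. From it, the same saddle point carries a barrier that comes to 43.5 kcal/mol in electronic energy above the minimum at the reactant end of the path at ωB97M-V/def2-TZVP//B3LYP-D3(BJ)/def2-SVP in the gas phase.

What about the level? You hold the geometries still and change only the method that supplies the energy. Keeping the structures of the saddle point and of the minima on both sides as B3LYP-D3(BJ)/def2-SVP gave them, the barrier in electronic energy above the reactant at its lowest located minimum in the gas phase is 38.9 kcal/mol at B3LYP-D3(BJ)/def2-SVP, 41.0 kcal/mol at B3LYP/6-31G(d), 40.3 kcal/mol at PBE0-D3(BJ)/def2-TZVP, 44.5 kcal/mol at ωB97X-D/def2-TZVP and 45.1 kcal/mol at ωB97M-V/def2-TZVP. Next, set each of three levels against the level of the geometry, one at a time. In electronic energy in the gas phase, the change from B3LYP-D3(BJ)/def2-SVP to B3LYP/6-31G(d)//B3LYP-D3(BJ)/def2-SVP raises the barrier, counted from the reactant at its lowest located minimum, by 2.1 kcal/mol. Go on to the next one: in electronic energy in the gas phase, the change from B3LYP-D3(BJ)/def2-SVP to PBE0-D3(BJ)/def2-TZVP//B3LYP-D3(BJ)/def2-SVP raises the barrier, counted from the reactant at its lowest located minimum, by 1.4 kcal/mol. And the third: in electronic energy in the gas phase, the change from B3LYP-D3(BJ)/def2-SVP to ωB97X-D/def2-TZVP//B3LYP-D3(BJ)/def2-SVP raises the barrier, counted from the reactant at its lowest located minimum, by 5.6 kcal/mol.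

Where does the step lead? This step has a reaction energy that comes to 3.2 kcal/mol in electronic energy between the minima at the two ends of the path at B3LYP-D3(BJ)/def2-SVP in the gas phase. It also has a reaction energy that comes to 4.4 kcal/mol in electronic energy between the minima at the two ends of the path at ωB97M-V/def2-TZVP//B3LYP-D3(BJ)/def2-SVP in the gas phase.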